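The structures of this step, `CO[C:9]1=[N:4][C@H:6](c2ccc(Cl)cc2)[CH2:7]1>>CO[C:9](/[N:4]=[CH:6]/c1ccc(Cl)cc1)=[CH2:7]`, carry a methoxy group on C9 and a para-chlorophenyl group on C6. C6 also bears one hydrogen and is drawn as a stereocentre in the reactant. The chlorine atom sits on the aryl ring para to the bond to C6, and it is no reacting atom. C7 is a methylene group with two hydrogens and no other substituent, and it stands next to both substituted carbons. N4 carries no substituent at all: it is bonded to C9 and to C6 and to nothing else. The two groups therefore stand on the two carbons that flank N4, with the oxygen of the methoxy group attached directly to C9 and an aryl carbon attached directly to C6.

As drawn, from left to right, this step is a four-electron ring opening of a 1-azetine.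

The reactant `CO[C:9]1=[N:4][C@H:6](c2ccc(Cl)cc2)[CH2:7]1` is a four-membered ring of C9, N4, C6 and C7, with a carbon-nitrogen double bond between C9 and N4 and single bonds around the rest of the ring. The product `[CH2:7]=[C:9](/[N:4]=[CH:6]/c1ccc(Cl)cc1)OC` is an open chain in which the same four atoms run in the sequence C7, C9, N4, C6. One bond breaks: C7-C6 is lost, and that opens the ring. No pair of atoms becomes newly bonded. C7-C9 rises to a double bond. N4-C6 rises to a double bond. C9-N4 drops to a single bond. The connections between those three pairs of atoms stay in place, and the pairs differ between the two ends of the step in bond type alone.

The substituents stay where they were. The methoxy group remains on C9, which is now the inner carbon of a carbon-carbon double bond with the methylene carbon C7 as its outer end. The para-chlorophenyl group remains on C6, which keeps its one hydrogen, now lies in a carbon-nitrogen double bond and is no longer a stereocentre. The drawn structures give the two ends of the step and nothing between them. Reactant and product are isomers, and no atom enters or leaves.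

At B3LYP-D3(BJ)/def2-SVP in the gas phase: electronic energies, counted from the minimum at the reactant end of the path; a bond's progress is the share made of its change in Wiberg bond order between the path's two ends. 28.4 kcal/mol up to the saddle point, -1.9 kcal/mol from end to end of the path. The saddle point in numbers: C7-C6 2.16 Å (bond order 0.53). The breaking bond has come 49% of its way at the saddle point; the 284 steps of its class computed alike show a median of 46%, eight of ten between 44% and 50%: this step lies at the upper edge of that span. Of these steps the half with a reaction energy of -6.2 kcal/mol or under has its saddle points at a median of 45%, the other half at 47%: in this class the bonds have come less far at the saddle points of the more downhill steps; this step is of the less downhill half. Three classes computed alike, in the order of their median reaction energies, each with that median and with the median of how far the bonds have come at its saddle points: a retro-Diels-Alder loss of dinitrogen from a 3,6-dihydropyridazine to a diene, 274 steps: -31.5 kcal/mol, 38%; a retro-Diels-Alder loss of an alkene from a bicyclooctadiene to an arene, 43 steps: -10.3 kcal/mol, 50%; this step's class, 284 steps: -6.2 kcal/mol, 46%. With the geometries unchanged, a better level, ωB97M-V/def2-TZVP, gives this step a barrier of 33.7 kcal/mol and a reaction energy of +4.8 kcal/mol. In electronic energy the path therefore ends above its start, not below. A path's ends need not be the lowest conformers: between the lowest located minima of the two sides, ωB97M-V/def2-TZVP gives an electronic reaction energy of +1.1 kcal/mol. At ωB97M-V/def2-TZVP the median reaction energy for this step's class would be about -1 kcal/mol in place of -6.2 kcal/mol.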